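Two bonds have to be made and two broken, and the drawing says which: `C[S@@:3](=O)C1OCCO1.C[C:8](=[O:2])[O:1][OH:4]>>C[S@@:3](=O)(C1OCCO1)=[O:4].C[C:8]([OH:2])=[O:1]`. S3-O4 forms and H4-O2 forms, while O4-H4 breaks and O4-O1 breaks. On the two drawn sides, O1-C8 rises to a double bond and C8-O2 drops to a single bond. Read as a chemist reads a scheme, oxygen O4 leaves the peracid and ends up on sulfur S3, and its hydrogen H4 moves over to O2 of the same molecule. Sulfur S3 keeps its methyl group and its five-membered ring with two ring oxygens.

As drawn, from left to right, this step is an oxidation of a sulfoxide to a sulfone by a peracid.

The saddle point of this step and the minima on both sides were optimised at B3LYP-D3(BJ)/def2-SVP, so that is the geometry's own level. Two other levels, M06-2X/6-31G(d) and ωB97X-D/def2-SVP, were then applied as single points on those same structures. What does a reader of this result need to ask? How high is the barrier at each of the three levels, what is the reaction energy at each, and how far apart do the barriers stand?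

Barriers are counted from the separated molecules; unless something else is named they are given in electronic energy, in the gas phase, at B3LYP-D3(BJ)/def2-SVP. The optimised structures themselves come with a barrier of 4.0 kcal/mol in electronic energy above the separated molecules at B3LYP-D3(BJ)/def2-SVP in the gas phase. Turning to the next level, the step shows a barrier of 17.9 kcal/mol in electronic energy above the separated molecules at M06-2X/6-31G(d)//B3LYP-D3(BJ)/def2-SVP in the gas phase. The third level comes out with a barrier of 14.5 kcal/mol in electronic energy above the separated molecules at ωB97X-D/def2-SVP//B3LYP-D3(BJ)/def2-SVP in the gas phase.

Now the whole step, from the starting pair to the products. The geometry's own level has a reaction energy of -51.5 kcal/mol in electronic energy between the separate, relaxed molecules of the two sides at B3LYP-D3(BJ)/def2-SVP in the gas phase. Next comes a reaction energy of -56.1 kcal/mol in electronic energy between the separate, relaxed molecules of the two sides at M06-2X/6-31G(d)//B3LYP-D3(BJ)/def2-SVP in the gas phase. The last of the three shows a reaction energy of -55.6 kcal/mol in electronic energy between the separate, relaxed molecules of the two sides at ωB97X-D/def2-SVP//B3LYP-D3(BJ)/def2-SVP in the gas phase.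

Back to the barrier, level against level. Set against B3LYP-D3(BJ)/def2-SVP, M06-2X/6-31G(d)//B3LYP-D3(BJ)/def2-SVP raises the barrier, counted from the separated molecules, by 13.9 kcal/mol, both in electronic energy in the gas phase. And for the remaining level, set against B3LYP-D3(BJ)/def2-SVP, ωB97X-D/def2-SVP//B3LYP-D3(BJ)/def2-SVP raises the barrier, counted from the separated molecules, by 10.5 kcal/mol, both in electronic energy in the gas phase. Outside that comparison, for steps of this kind the more reliable ωB97M-V/def2-TZVP puts the reaction energy about 13 kcal/mol lower than M06-2X/6-31G(d) does, which would make it about -69 kcal/mol for this step.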